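What are the two molecules in `C/[C:7]([CH3:4])=[C:8](\F)[CH:6]=[O:2]>>C[C:7](=[CH2:4])/[C:8](F)=[CH:6]\[OH:2]`, and which bonds does the step make and break? The reactant `C[C:7]([CH3:4])=[C:8](F)[CH:6]=[O:2]` is an aldehyde: C6 bears one hydrogen and the carbonyl oxygen O2, and the neighbouring carbon C8 bears a fluorine atom. C8 is double-bonded to C7, and C7 bears two methyl groups; one of them, with its carbon labelled C4, holds the hydrogen H4. The step drawn here, read from left to right, is a [1,5] sigmatropic shift of hydrogen from a methyl group, cis to the carbonyl group, to the oxygen of an enone or enal, giving a dienol. The product `[CH2:4]=[C:7](C)/[C:8](F)=[CH:6]\[OH:2]` is that dienol, with the former H4 now on O2 as a hydroxyl group and a methylene end at C4. As drawn, O2 and C7 stand cis across C8-C6. H4-O2 is the new bond, and H4-C4 is lost. C4-C7 rises to a double bond, C7-C8 drops to a single bond, C8-C6 rises to a double bond and C6-O2 drops to a single bond.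

The class is one in which one molecule becomes another; for both reaction energies the reactant side's energy is taken off the product side's: a difference between the reactant and the product, each at its lowest located minimum; the geometries, the harmonic frequencies and the energies all come from one level, B3LYP-D3(BJ)/def2-SVP in the gas phase; 298.15 K, every species an ideal gas at 1 atm. The electronic reaction energy of this step, 14.6 kcal/mol, becomes 15.7 kcal/mol in free energy: the correction amounts to +1.1 kcal/mol. The number of molecules stays the same, so translation and nearly all rotation carry over: the entropy term alone comes to +0.7 kcal/mol; the rest of the correction, +0.4 kcal/mol, is zero-point energy and thermal enthalpy. Taking every class together, over 14,077 computed steps in which one molecule becomes another, none larger than 26 non-hydrogen atoms, around a median of 0.0 kcal/mol, four in five of the corrections lie from -1.7 kcal/mol to +2.8 kcal/mol; a step of an unknown class can go by its electronic reaction energy alone, give or take 2.8 kcal/mol. Narrowed to this class (153 counted steps) the median correction is +1.3 kcal/mol and four in five fall between +0.9 kcal/mol and +1.9 kcal/mol; the step told here stands inside that range. For a further step of the class: add 1.3 kcal/mol to its electronic reaction energy to obtain the one in free energy; margin 0.6 kcal/mol (how far that range reaches from its median); it is the correction's spread that the margin measures: how accurate the reaction energy is at this level is another matter. This step by the coarser rule: 14.6 kcal/mol unchanged, against 15.7 kcal/mol from the calculation, a gap of 1.1 kcal/mol, inside that rule's margin of 2.8 kcal/mol. By the class's rule the estimate is 14.6 kcal/mol plus 1.3 kcal/mol, or 15.9 kcal/mol: a gap of 0.2 kcal/mol to the computed 15.7 kcal/mol, inside that rule's margin of 0.6 kcal/mol; here the class's rule comes nearer.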